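The forecaster thought first of a shift of one carbon from a neighbour to a neighbour. We have `C=[C:1](C)[CH:5](N)[N:7]=[O:9]` on the left of the board and `C=[C:1](C)/[N+:7]([O-:9])=[CH:5]/N` on the right. Reading the drawings: C1 is the substituted carbon of the isopropenyl group, C5 is the saturated carbon that carries the amino group and the nitroso group, and N7 is the nitroso nitrogen with O9 on it. On the right, C1 is attached to N7, C5 is doubly bonded to N7, and N7-O9 has dropped from a double to a single bond. The C5-C1 bond breaks and the C1-N7 bond forms.

Let us retell how the forecaster went on from there. The forecaster pictured C1 bridging C5 and N7 in a three-membered arrangement, and it expected no intermediate. The forecaster reasoned that the nitroso nitrogen would pull the migrating group toward itself with its bonding pair, so that C5 should take on positive character. In the forecaster's view the amino lone pair could steady that charge at C5. The forecaster argued that an alkenyl carbon should migrate comparatively easily, because its pi bond could lean into the bridging position. Both effects were expected to ease the climb, yet the forecaster thought that cutting a carbon-carbon sigma bond in so small a ring would still cost a good deal of energy. For the geometry, the forecaster expected both partial bonds to be stretched and comparable in length. The forecaster reasoned that the amino group would make the departure from C5 easy and that a bond to nitrogen should be intrinsically the shorter kind, so it expected C5-C1 to be somewhat the longer of the two. The forecaster judged that an exothermic step with two balanced partial bonds should have its saddle point in the middle region of the path.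

Now we turn to the calculation, geometry before energy. As for the course of the step, the path runs in one stage. At the saddle point the optimised structure has C1-N7 measuring 1.80 Å at the transition state. The forecast of 1.90 Å for C1-N7 came out 0.10 Å too long, which counts as a hit. The bond on the other side of the bridge appears as C5-C1 measuring 1.90 Å. On that length, the forecast of 2.02 Å for C5-C1 came out 0.12 Å too long, which counts as a hit.

Next we ask how high the saddle point lies. A word on conventions: barriers are counted from the minimum at the reactant end of the path; unless something else is named they are given in electronic energy, in the gas phase, at M06-2X/def2-TZVP//B3LYP-D3(BJ)/def2-SVP. We find a 32.0 kcal/mol barrier in electronic energy above the minimum at the reactant end of the path at M06-2X/def2-TZVP//B3LYP-D3(BJ)/def2-SVP in the gas phase. The blind forecast of 32.0 kcal/mol for the barrier in electronic energy above the minimum at the reactant end of the path at M06-2X/def2-TZVP//B3LYP-D3(BJ)/def2-SVP in the gas phase came out exactly right, which counts as a hit.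

What remains is where along the path the saddle point sits. Here bond orders are Wiberg bond orders in the IAO basis and charges are IAO charges, at B3LYP-D3(BJ)/def2-SVP. In these terms C1-N7 has covered 48% of the way to its product bond order at the transition state, and C5-C1 has covered 57% of the way to its product bond order. We also note that on average the two forming and breaking bonds stand at 52% of their change in bond order. Regarding the position, the blind forecast that the transition state would be central holds: this is a central transition state.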